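Start with the groups on and next to the reacting atoms, straight from the drawing: `C/[N+:7]([CH2-:9])=[CH:6]\c1ccc(F)cc1.C[CH:2]=[CH2:4]>>C[N:7]1[CH2:9][CH2:4][C@H:2](C)[C@H:6]1c1ccc(F)cc1`. As drawn, from left to right, this step is a 1,3-dipolar cycloaddition of an azomethine ylide to an alkene.

The ylide `[CH2-:9]/[N+:7](C)=[CH:6]/c1ccc(F)cc1` has N7 as its middle atom, with C6 and C9 as its two carbon ends. C6 carries one hydrogen and a para-fluorophenyl ring and is drawn double-bonded to N7. N7 holds the formal plus charge and a methyl group. C9 is a methylene end with the formal minus charge. The alkene `[CH2:4]=[CH:2]C` is propene: C2 carries a methyl group and one hydrogen, and C4 is its methylene end, with two hydrogens.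

The product `C[C@H:2]1[CH2:4][CH2:9][N:7](C)[C@@H:6]1c1ccc(F)cc1` is one neutral molecule, a saturated ring of five atoms: N7, C9, C4, C2 and C6. Two bonds form. C6-C2 joins the aryl-bearing end of the ylide to the methyl-bearing alkene carbon, and C9-C4 joins the two methylene ends. C6-N7 drops to a single bond, and C2-C4 drops to a single bond. The formal charges at N7 and C9 are gone on the product side, where N7 is a neutral amine nitrogen. C2 and C6 are stereocentres in the product, one with the methyl group and the other with the para-fluorophenyl ring, their configurations as drawn. The transition state is exo, the reference group being the methyl group on C2.

A reaction energy here is the product side's energy less the reactant side's, taken between the separate, relaxed molecules of the two sides; everything here is at B3LYP-D3(BJ)/def2-SVP in the gas phase, the geometries and harmonic frequencies too; throughout this class two molecules become one; 298.15 K, every species an ideal gas at 1 atm. This step has an electronic reaction energy of -68.1 kcal/mol; in free energy it stands at -49.6 kcal/mol: a correction of +18.5 kcal/mol. By itself the entropy term is +14.3 kcal/mol: of two molecules' translation and rotation only one molecule's is left in the product; beside the entropy term stands +4.2 kcal/mol of zero-point energy and thermal enthalpy. Whatever the class, over 22,021 computed steps in which two molecules become one, the largest with 28 non-hydrogen atoms, the corrections centre on a median of +18.1 kcal/mol, with four in five between +16.1 kcal/mol and +19.7 kcal/mol; for a similar step of a class not counted here: add 18.1 kcal/mol to its electronic reaction energy; margin 2.0 kcal/mol. The margin is too narrow for some kinds of joining, though, whose correction is only about 15 kcal/mol. Within the class, over 449 counted steps, the correction has its median at +18.7 kcal/mol; +17.6 kcal/mol to +19.7 kcal/mol holds four of five; this step lies inside that range. The reaction energy in free energy of a further step of this class is estimated by its electronic reaction energy plus 18.7 kcal/mol, the margin being 1.1 kcal/mol, as far as that range reaches from the median; the margins told here describe the correction's spread, not the reaction energy's accuracy. For this step the coarser estimate is -50.0 kcal/mol, the computed value -49.6 kcal/mol: 0.4 kcal/mol away, inside the coarser rule's margin of 2.0 kcal/mol. By the class's median, -68.1 kcal/mol plus 18.7 kcal/mol, the estimate for this step is -49.4 kcal/mol: a gap of 0.2 kcal/mol to the computed -49.6 kcal/mol, inside the class's margin of 1.1 kcal/mol; the nearer estimate is the class's. On the same geometries the more reliable ωB97M-V/def2-TZVP gives this step an electronic reaction energy of -76.5 kcal/mol.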